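Which bonds are made and broken in `[CH2:5]=[S+:1][O-:2].O=C/[CH:4]=[CH:7]/c1ccco1>>O=C[C@H:4]1[CH2:5][S:1][O:2][C@@H:7]1c1ccco1`, and how high is the barrier of this step? The step drawn here, read from left to right, is a 1,3-dipolar cycloaddition of a sulfine (a thiocarbonyl oxide) to an alkene. Two bonds form, C5-C4 and O2-C7. Nothing breaks outright: C5-S1 drops to a single bond, and C4-C7 drops to a single bond. S1-O2 is drawn as a single bond on both sides of the arrow.

The three-atom molecule is the sulfine `[CH2:5]=[S+:1][O-:2]`. In it, C5 is a methylene end with two hydrogens, double-bonded to S1, and S1 carries O2. As drawn, S1 has a formal positive charge and O2 a formal negative charge. The other molecule is the aldehyde `O=C/[CH:4]=[CH:7]/c1ccco1`, whose carbon-carbon double bond is C4-C7. C4 bears the formyl group and one hydrogen. C7 bears one hydrogen and a furan ring, joined through the ring carbon next to the furan oxygen. The formyl group and the furan ring stand trans across C4-C7. So the methylene end C5 binds the carbon that bears the formyl group, and the oxygen end O2 binds the carbon that bears the furan ring. At the saddle point the reacting atoms form a ring of five atoms, and the shape is endo, with the formyl group turned s-cis to the C4-C7 double bond.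

The product `O=C[C@H:4]1[CH2:5][S:1][O:2][C@@H:7]1c1ccco1` holds a new saturated ring of five atoms, in which sulfur and oxygen are neighbours and the formal charges are gone. C4 and C7 are now stereocentres, with the formyl group on C4 and the furan ring on C7.

Geometries from B3LYP-D3(BJ)/def2-SVP; on them electronic energies in the gas phase, barriers from the separated molecules. From M06-2X/def2-TZVP to ωB97M-V/def2-TZVP this step's barrier goes from 17.3 kcal/mol to 17.2 kcal/mol: by -0.1 kcal/mol. Over 423 steps of the class, computed alike, that change has a median of +0.3 kcal/mol; its middle eight tenths run from -0.3 kcal/mol to +0.8 kcal/mol: this step lies inside that span. The class's median move, +0.3 kcal/mol, is small: what counts on a next step of this class computed alike is the allowance: the barrier at M06-2X/def2-TZVP with the median added came within 0.6 kcal/mol of the barrier at ωB97M-V/def2-TZVP in eight of ten or more of these steps. Held against this step: the sum, 17.6 kcal/mol, lies 0.4 kcal/mol from the barrier at ωB97M-V/def2-TZVP, 17.2 kcal/mol: inside the allowance.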